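`C[CH:4](C)[N:8]1C[CH2:3]1`

Read the drawing from the two carbons that give up hydrogen: an isopropyl group stands on the ring nitrogen N8, and a methylene carbon of the same ring stands right beside that nitrogen, in `C[CH:4](C)[N:8]1C[CH2:3]1>>C[C:4](C)=[N+:8]1C[CH-:3]1.[H][H]`. The steps of one class all share one pattern of changing bonds between the same elements; in this step a hydrogen-hydrogen bond forms, two carbon-hydrogen bonds break and a carbon-nitrogen single bond becomes a double bond; the members are steps that start from one molecule, taken from two public data sets and computed anew. Membership goes by the changing bonds and by which of them share an atom, not by what else the molecule bears; the largest member has 7 non-hydrogen atoms.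

The reactant `C[CH:4](C)[N:8]1C[CH2:3]1` is a three-membered ring of one nitrogen and two carbons. C4 is the central carbon of the isopropyl group: it carries two methyl groups, one hydrogen, H4, and N8. C3 is one of the two ring carbons; it carries H3 and a second hydrogen and is bonded to N8 and to the other ring methylene. The two hydrogens that leave start on different carbons, and both of those carbons are attached to N8, with C4 and C3 one atom apart across that nitrogen. C4-H4 breaks, C3-H3 breaks and H4-H3 forms, which gives one hydrogen molecule, `[H][H]`. In the other product, `C[C:4](C)=[N+:8]1[CH-:3]C1`, C4-N8 rises to a double bond and N8 carries a formal plus charge. C4 now bears two methyl groups and no hydrogen, and C3 bears one hydrogen and a formal minus charge.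

Barriers from the minimum at the reactant end of the path, in electronic energy, in the gas phase, on geometries optimised at B3LYP-D3(BJ)/def2-SVP. The barrier of this step: 78.0 kcal/mol at B3LYP-D3(BJ)/def2-SVP; 87.0 kcal/mol at ωB97M-V/def2-TZVP; the move, +9.0 kcal/mol. The 49 steps of its class computed alike show +8.4 kcal/mol in the median for that change, eight of ten between +6.3 kcal/mol and +10.4 kcal/mol: this step lies inside that span. For a next step of this class computed alike: add the class's median to the barrier at B3LYP-D3(BJ)/def2-SVP and allow for 2.1 kcal/mol: in eight of ten or more of these steps the sum lay that near the barrier at ωB97M-V/def2-TZVP. Two distances for this step: 9.0 kcal/mol between its barriers at B3LYP-D3(BJ)/def2-SVP and at ωB97M-V/def2-TZVP as they stand, 0.6 kcal/mol once the median is added (86.4 kcal/mol): the latter is within the allowance. This step is itself among the 49 steps counted.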